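`O=c1o[cH:6][cH:3][cH:2][c:5]1F.CS[C:4]#[C:8]C>>CS[C:4]1=[C:8](C)[C@@H:6]2OC(=O)[C@@:5]1(F)[CH:2]=[CH:3]2`

`O=c1o[cH:6][cH:3][cH:2][c:5]1F.CO[C:4]#[C:8]C>>CO[C:4]1=[C:8](C)[C@H:6]2OC(=O)[C@:5]1(F)[CH:2]=[CH:3]2`

Each of the two reactions drawn here, read from left to right, is a Diels-Alder reaction of a 2-pyrone with an alkyne.

Same in both: the pyrone, a six-membered ring holding the ring oxygen, the carbonyl carbon and four further carbons. Going round from the ring oxygen, the ring runs C6, C3, C2, C5, then back to the carbonyl carbon. C6 carries hydrogen and is bonded to the ring oxygen; C5 carries fluorine and is bonded to the carbonyl carbon. Also the same: the alkyne partner has its triple bond between C4 and C8, with a methyl group on C8. In both reactions two bonds form, C5-C4 and C6-C8, and no bond breaks. As drawn, C5-C2 and C3-C6 each drop to a single bond, C2-C3 rises to a double bond, and C4-C8 drops from a triple to a double bond. The one change is the group on C4: a methylthio group, bonded through sulfur, in the methylthio member, and a methoxy group, bonded through oxygen, in the methoxy member. It sits directly on C4, an atom that gains a bond. Each product is a bridged bicyclic lactone. C5 and C6 are the bridgeheads, linked by three two-atom bridges: C4-C8, now a double bond; C2-C3, also a double bond; and the carbonyl carbon with the ring oxygen.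

Both members' barriers are counted from the separated molecules; every barrier below is computed at B3LYP-D3(BJ)/def2-SVP in the gas phase; gaps of 1.0 kcal/mol or less are left uncalled; each structure is optimised at B3LYP-D3(BJ)/def2-SVP, and the harmonic frequencies are computed on it at the same level; a free energy here means 298.15 K and an ideal gas at 1 atm for every molecule; at the saddle point the two molecules move as one: of two molecules' translation and rotation only one molecule's is left, and the free energy counts that loss where the electronic energy does not.

The methylthio member's barrier stands at 15.5 kcal/mol and the methoxy member's at 16.1 kcal/mol in electronic energy; with 0.6 kcal/mol between the two, the barriers are too close to call.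

In free energy, the methylthio member has a barrier of 30.7 kcal/mol and the methoxy member one of 32.0 kcal/mol; the gap is 1.3 kcal/mol, and the lower barrier is the methylthio member's.

The change from electronic energy to free energy moves the methylthio member's barrier by +15.2 kcal/mol and the methoxy member's by +15.9 kcal/mol; with its sign, as the methoxy member's barrier less the methylthio member's, the gap reads +0.6 kcal/mol and then +1.3 kcal/mol: a move of 0.7 kcal/mol.

Among 533 counted pairs that 315 reactions of the class form, barriers move by 13.3 kcal/mol in the median, gaps by 0.6 kcal/mol, each taken without its sign; in eight of ten pairs the gap moves by 1.9 kcal/mol at most; of the 344 pairs whose gap is called in electronic energy, the order is kept in free energy by 265, turned round by 4 and too close to call for 75; the count holds this pair too.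

Turning to a further pair of the class, take the gap in electronic energy as the estimate of the gap in free energy, usually to within 1.9 kcal/mol; a barrier by itself moves by 13.3 kcal/mol in the median, at least twice as far as a gap (0.6 kcal/mol); what is counted is how the change of the kind of energy carries through a pair, not the error of the harmonic treatment.

Here the gap moves by 0.7 kcal/mol and so lies within the 1.9 kcal/mol that eight of ten keep; and an order that cannot be called in electronic energy is called in free energy: the lower barrier is the methylthio member's.

How often such an estimate holds was counted on some computed cases of the class; for further cases it may hold less often.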